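In `CC(=O)[C:2]#[N+:6][O-:5].C[CH:7]=[S:3]>>CC(=O)[C:2]1=[N:6][O:5][C@@H:7](C)[S:3]1`, the bonds to make are C2-S3 and O5-C7, and no pair of bonded atoms comes apart. As drawn, from left to right, this step is a 1,3-dipolar cycloaddition of a nitrile oxide to a thiocarbonyl group. The nitrile oxide `CC(=O)[C:2]#[N+:6][O-:5]` has an acetyl group on C2; C2 is drawn triple-bonded to N6, which bears a formal plus charge, and N6 is singly bonded to O5, which bears a formal minus charge. The other partner, `C[CH:7]=[S:3]`, is a thioaldehyde: C7 carries a methyl group and one hydrogen and is double-bonded to S3. The product `CC(=O)[C:2]1=[N:6][O:5][C@@H:7](C)[S:3]1` is one neutral molecule built on a five-membered ring, running C2, N6, O5, C7, S3 and back to C2. In this ring C2-N6 is drawn double, and S3-C7 drops to a single bond. C7 now bears S3, O5, the methyl group and the hydrogen, and is drawn with one defined configuration. The geometries come from B3LYP-D3(BJ)/def2-SVP and stay the same at both levels; electronic energies in the gas phase are used throughout; by reaction energy is meant the difference between the separate, relaxed molecules of the two sides. This step's reaction energy is -38.2 kcal/mol at B3LYP/def2-SVP and -44.5 kcal/mol at B3LYP-D3(BJ)/def2-SVP: the reaction energy shifts by -6.3 kcal/mol. In this class, with 71 steps counted, the same change of level shifts the reaction energy by -6.8 kcal/mol in the median, by -7.9 kcal/mol to -5.3 kcal/mol in eight of ten; among those counted, this step lies inside that span. As to a further step of the class, take 6.8 kcal/mol off the value at B3LYP/def2-SVP, and the result estimates that step's reaction energy at B3LYP-D3(BJ)/def2-SVP, usually to within 1.5 kcal/mol (how far that span reaches from its median); the margin tells how well the one level can stand in for the other in this class, not how accurate either is. For this step the rule yields -38.2 kcal/mol less 6.8 kcal/mol, that is -45.0 kcal/mol, where B3LYP-D3(BJ)/def2-SVP gives -44.5 kcal/mol, a gap of 0.5 kcal/mol, inside the margin.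

How often such an estimate holds was counted on some computed cases of the class; for further cases it may hold less often.

With the geometries unchanged, a better level, ωB97M-V/def2-TZVP, gives this step a reaction energy of -52.3 kcal/mol.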